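Start with the drawing, `C[N-:2][N+:9]#[C:3]C(F)(F)F.C1CC1[CH:8]=[CH2:1]>>C[N:2]1[N:9]=[C:3](C(F)(F)F)[CH2:1][C@H:8]1C1CC1`: a methyl group sits on N2, a trifluoromethyl group on C3 and a cyclopropyl ring on C8, while C1 is a bare methylene end. The step drawn here, read from left to right, is a 1,3-dipolar cycloaddition of a nitrile imine to an alkene. One molecule on the left is an open chain: N2 has a formal negative charge and a single bond to N9, and N9 has a formal positive charge and a triple bond to C3. The other is an alkene, with a double bond between C1 and C8 and one hydrogen on C8. On the right stands one neutral molecule with a five-membered ring made of N2, N9, C3, C1 and C8. Two bonds are new on the product side: C3-C1 joins the carbon bearing the trifluoromethyl group to the methylene end, and N2-C8 joins the methylated nitrogen to the carbon bearing the cyclopropyl ring. No bond is gone outright. C3-N9 is a triple bond on the left and a double bond on the right, and C1-C8 drops to a single bond. In the product, C8 has four different neighbours and is drawn as a stereocentre of one definite configuration.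

By reaction energy is meant the difference between the separate, relaxed molecules of the two sides; the comparison is of electronic energies in the gas phase; the geometries come from B3LYP-D3(BJ)/def2-SVP and stay the same at both levels. For this step the calculation gives a reaction energy of -71.1 kcal/mol at B3LYP-D3(BJ)/def2-SVP and of -63.3 kcal/mol at B3LYP-D3(BJ)/def2-TZVP: a shift of +7.8 kcal/mol. In this class, with 323 steps counted, the median shift is +6.8 kcal/mol, with eight of ten between +5.8 kcal/mol and +9.1 kcal/mol; among those counted, this step lies inside that span. On a further step of the class, add 6.8 kcal/mol to the value at B3LYP-D3(BJ)/def2-SVP, and the result estimates that step's reaction energy at B3LYP-D3(BJ)/def2-TZVP, give or take 2.3 kcal/mol, as far as that span reaches from the median; it is the shift's spread that the margin measures: how near either level comes to the true value is another matter. For this step the rule yields -71.1 kcal/mol plus 6.8 kcal/mol, that is -64.3 kcal/mol, against -63.3 kcal/mol at B3LYP-D3(BJ)/def2-TZVP; the two values lie 1.0 kcal/mol apart, inside the margin. This step's reaction energy is better taken from ωB97M-V/def2-TZVP, which on the same geometries gives -75.6 kcal/mol.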